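`O=[C:3]=[CH:4]Cl.FC(F)(F)[CH:5]=[O:2]`

Of the bonds among C3, C4, C5 and O2, which have to be made and which broken when `O=[C:3]=[CH:4]Cl.FC(F)(F)[CH:5]=[O:2]>>O=[C:3]1[C@H:4](Cl)[C@@H:5](C(F)(F)F)[O:2]1` is read from left to right, and what sits at these atoms?

As drawn, from left to right, this step is a [2+2] cycloaddition of a ketene with a carbonyl compound to a beta-lactone.

Two bonds form: C4-C5 joins the two molecules through carbon, and C3-O2 joins them through oxygen. No bond breaks outright: C3-C4 drops to a single bond, and C5-O2 drops to a single bond. On the left stands the ketene `O=[C:3]=[CH:4]Cl`. C3 is the central carbon of its chain, double-bonded to a terminal oxygen and to C4, and C4 carries one hydrogen and one chlorine. Beside it stands the aldehyde `[O:2]=[CH:5]C(F)(F)F`, in which C5 is double-bonded to O2 and carries one hydrogen and the trifluoromethyl group. On the right stands a single molecule, `O=[C:3]1[O:2][C@H:5](C(F)(F)F)[C@H:4]1Cl`, with a four-membered ring of three carbons and one oxygen. In that ring C3 is a carbonyl carbon and O2 the ring oxygen. C4 bears the chlorine and C5 the trifluoromethyl group, each beside one hydrogen, and both are stereocentres with their configurations as drawn.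

The geometries come from B3LYP-D3(BJ)/def2-SVP and stay the same at both levels; by reaction energy is meant the difference between the separate, relaxed molecules of the two sides; electronic energies in the gas phase are used throughout. This step's reaction energy reads -37.7 kcal/mol at B3LYP/def2-SVP and -42.2 kcal/mol at B3LYP-D3(BJ)/def2-SVP; that is a shift of -4.5 kcal/mol. Over 383 counted steps of this class, the same change of level shifts the reaction energy by -5.6 kcal/mol in the median, by -7.2 kcal/mol to -4.3 kcal/mol in eight of ten; this step, one of those counted, lies inside that span. For a further step in this class, its reaction energy at B3LYP/def2-SVP less 5.6 kcal/mol stands for the one at B3LYP-D3(BJ)/def2-SVP, allowing 1.6 kcal/mol (how far that span reaches from its median); that margin is on the change of level alone. This step by the rule: -37.7 kcal/mol less 5.6 kcal/mol comes to -43.3 kcal/mol; at B3LYP-D3(BJ)/def2-SVP the calculation gives -42.2 kcal/mol; the difference, 1.1 kcal/mol, is inside the margin.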